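`C[S@@:7](=[O:6])[C:8]1(c2ccco2)CCC[CH2:1]1>>C[S:7][OH:6].c1coc([C:8]2=[CH:1]CCC2)c1`

`C[S@:7](=[O:6])[C:8]1(C#N)CCC[CH2:1]1>>C[S:7][OH:6].N#C[C:8]1=[CH:1]CCC1`

As drawn, from left to right, either reaction is a sulfoxide syn elimination.

One group separates the two structures: C8 carries a 2-furyl ring in the 2-furyl member and a cyano group in the cyano member. The connections elsewhere in the two starting molecules are the same. Each starting molecule is a cyclopentane ring with two substituents on one ring carbon. That carbon is C8. Besides the varied group, it holds a methyl sulfoxide: the sulfur S7 bears a methyl group and the oxygen O6, and S7 is tied to the ring through C8. Next to C8 in the ring stands C1, a methylene carbon, and one of its hydrogens is named H1. In both reactions H1-O6 forms, while H1-C1 and C8-S7 break. C1-C8 rises to a double bond, and S7-O6 drops to a single bond. The varied group stands directly on C8, a reacting atom at one end of that new double bond. Each reaction gives two products. One is common to both members: a small sulfur compound in which S7 holds the methyl group and O6, and O6 holds the former H1. The other is a cyclopentene that keeps the varied group on C8.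

No structure is optimised anew for the other kind of energy: geometries and harmonic frequencies are those of B3LYP-D3(BJ)/def2-SVP; the level and the medium stay the same throughout: B3LYP-D3(BJ)/def2-SVP, in the gas phase; either member's barrier starts from the reactant at its lowest located minimum; which barrier is the lower is said only for gaps over 1.0 kcal/mol; a free energy here means 298.15 K and an ideal gas at 1 atm for every molecule.

The barriers in electronic energy are 15.4 kcal/mol for the 2-furyl member and 17.1 kcal/mol for the cyano member; the gap is 1.7 kcal/mol, and the lower barrier is the 2-furyl member's.

In free energy, the 2-furyl member has a barrier of 11.6 kcal/mol and the cyano member one of 13.2 kcal/mol; the gap is 1.6 kcal/mol, and the lower barrier is the 2-furyl member's.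

From electronic energy to free energy the 2-furyl member's barrier moves by -3.8 kcal/mol and the cyano member's by -3.9 kcal/mol; the cyano member's barrier less the 2-furyl member's makes a gap of +1.7 kcal/mol before the change and of +1.6 kcal/mol after, a move of 0.1 kcal/mol.

For the 71 pairs counted in this class, which 85 reactions make up, barriers move by 4.3 kcal/mol in the median, gaps by 0.6 kcal/mol, each taken without its sign; in eight of ten pairs the gap moves by 1.4 kcal/mol at most; the order that is called in electronic energy, in 41 pairs, stands in free energy in 33, is turned round in none and is too close to call in 8; the class's count takes in this pair too.

For a further pair of this class, the gap in free energy is estimated as the gap in electronic energy, plus or minus 1.4 kcal/mol in eight cases of ten; the barriers themselves move at least twice as far: 4.3 kcal/mol in the median against 0.6 kcal/mol; these numbers are on the change of the kind of energy alone, not on how true the harmonic treatment is.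

The gap of this pair moves by 0.1 kcal/mol, which lies within the 1.4 kcal/mol that covers eight cases of ten; the pair's order holds: the 2-furyl member has the lower barrier in electronic energy and in free energy.

How often such an estimate holds was counted on some computed cases of the class; for further cases it may hold less often.

Outside that comparison, on the same geometries, the more reliable ωB97M-V/def2-TZVP gives electronic barriers of 30.4 kcal/mol for the 2-furyl member and 31.5 kcal/mol for the cyano member.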